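`C=CC[N+:6](=[CH2:8])[O-:1].C[C:5]#[CH:2]>>C=CC[N:6]1[CH2:8][CH:2]=[C:5](C)[O:1]1`

`C=CC[N+:6](=[CH2:8])[O-:1].COC[C:5]#[CH:2]>>C=CC[N:6]1[CH2:8][CH:2]=[C:5](COC)[O:1]1`

Read from left to right, both reactions drawn here are of one class: each is a 1,3-dipolar cycloaddition of a nitrone to an alkyne.

Both reactions start from the same nitrone, which carries an allyl group on N6, a methylene end C8 doubly bonded to N6, and the oxygen O1 singly bonded to N6. N6 bears a formal positive charge and O1 a formal negative charge. The partner in each reaction is a terminal alkyne: C2 bears a hydrogen, and C5 bears the substituent. In both the methyl member and the methoxymethyl member, two new bonds form: C8-C2 and O1-C5. As drawn, no pair of bonded atoms comes apart. C8-N6 drops to a single bond, and the triple bond C2-C5 becomes a double bond. The one group that is changed stands directly on C5, an atom that takes up a new bond: the methyl member has a methyl group there, and the methoxymethyl member has a methoxymethyl group, whose ether oxygen is separated from C5 by a methylene carbon. The allyl group takes no part in the bond changes as drawn. Each product is a neutral five-membered ring of O1, N6, C8, C2 and C5 that keeps the changed group on C5.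

No structure is optimised anew in the solvent model: the geometries are the gas-phase ones; two barriers that lie 1.0 kcal/mol or less apart count as too close to call; the zero of both barriers is the separated molecules; all barriers here are electronic energies from one level, B3LYP-D3(BJ)/def2-SVP. In the gas phase the calculation gives 7.7 kcal/mol for the methyl member and 5.7 kcal/mol for the methoxymethyl member; the gap is 2.0 kcal/mol, and the lower barrier is the methoxymethyl member's. The barriers in a conductor-like polarizable continuum model of acetonitrile are 11.7 kcal/mol for the methyl member and 8.9 kcal/mol for the methoxymethyl member: the two lie 2.8 kcal/mol apart, and the methoxymethyl member has the lower barrier. The change from the gas phase to the conductor-like model of acetonitrile moves the methyl member's barrier by +4.0 kcal/mol and the methoxymethyl member's by +3.2 kcal/mol; the gap between the two, counted as the methoxymethyl member's barrier less the methyl member's, changes from -2.0 kcal/mol to -2.8 kcal/mol, by 0.8 kcal/mol. Among 266 counted pairs that 274 reactions of the class form, a barrier's move has a median size of 4.0 kcal/mol, a gap's move one of 0.4 kcal/mol, and eight of ten gaps move by no more than 0.8 kcal/mol; 183 of the pairs have a gap that is called in the gas phase: in the conductor-like model of acetonitrile the order is kept in 162 of these, turned round in 1 and too close to call in 20; the count takes in this pair too. Where a further pair of the class comes in, the estimate of the gap in the conductor-like model of acetonitrile is the gap in the gas phase, to within 0.8 kcal/mol in eight cases of ten; a single barrier is another matter: its median move, 4.0 kcal/mol, is at least twice the gap's, 0.4 kcal/mol; these numbers leave aside how near the continuum model comes to the truth. Here the gap moves by 0.8 kcal/mol, which is within the allowance of 0.8 kcal/mol; and the order stands: the lower barrier is the methoxymethyl member's in the gas phase and in the conductor-like model of acetonitrile.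

How often such an estimate holds was counted on some computed cases of the class; for further cases it may hold less often.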